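`CC(=O)C[C@:8]1([F:1])[N:9]=[N:6]1`

What happens to the atoms in this step, and what margin belongs on its barrier?

Look at the reacting carbon as drawn: C8 bears the fluorine F1 and a methylene group, and that methylene group leads on to a ketone carbonyl. The whole step reads `CC(=O)C[C@:8]1([F:1])[N:9]=[N:6]1>>CC(=O)C[C:8][F:1].[N:9]#[N:6]`. As drawn, from left to right, this step is a loss of dinitrogen from a diazirine to a carbene. The reactant is a three-membered ring of C8, N9 and N6, with a double bond between the two nitrogens. C8 holds four bonds there: two into the ring, one to F1 and one to the methylene carbon. Both C8-N9 and C8-N6 break, and N9-N6 rises to a triple bond in the departing dinitrogen. In the product C8 has two bonds and is the carbene carbon.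

A barrier is counted from the reactant at its lowest located minimum; the geometries are those optimised in the gas phase, and a solvent model enters by single-point energies on them; every barrier here is an electronic energy at B3LYP-D3(BJ)/def2-SVP. From a conductor-like polarizable continuum model of acetonitrile to the SMD (solvation model based on density) continuum model of acetonitrile this step's barrier goes from 37.8 kcal/mol to 38.6 kcal/mol; the shift with the change of model is +0.8 kcal/mol. Among the steps counted for the class, 105 in all, the barrier shifts by a median of +0.6 kcal/mol, in eight of ten steps by +0.1 kcal/mol to +1.0 kcal/mol; this step belongs to those counted and lies within that span. Should a further step of the class come up, the class's rule gives that step's barrier in the SMD model of acetonitrile as the one in the conductor-like model of acetonitrile plus 0.6 kcal/mol; the margin on that is 0.5 kcal/mol, the farthest that the span runs from its median; the margin is as wide as the shift scatters in the class and says nothing of a model's accuracy; with 0.5 kcal/mol of margin on 0.6 kcal/mol, eight cases of ten share the sign of the shift, while its size runs from +0.1 kcal/mol to +1.0 kcal/mol. Carried out on this step, the rule gives 37.8 kcal/mol plus 0.6 kcal/mol, that is 38.4 kcal/mol; the barrier computed in the SMD model of acetonitrile is 38.6 kcal/mol, so that 0.2 kcal/mol lies between the two, inside the margin; had nothing been added, 0.8 kcal/mol would lie between the two.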